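Take the drawing in hand: `c1(F)ccc(-c2nc(cs2)-c2ccc3c(oc([nH]3)=O)c2)c[c:8]1[O-:9].[Br:4][CH2:2]C=C>>n1c(-c2c[c:8]([O:9][CH2:2]C=C)c(cc2)F)scc1-c1cc2oc([nH]c2cc1)=O.[Br-:4]`. On the left, O9 carries the negative charge and sits on the ring carbon C8. One neighbour of C8 is the ring carbon that carries the fluorine. The other neighbour is a ring carbon with a hydrogen, and next to that stands the carbon that bears the five-membered ring with sulfur and nitrogen. In the allyl bromide, C2 is a methylene carbon that carries Br4 and is joined directly to the carbon-carbon double bond.

Now compare the two sides. O9-C2 forms and C2-Br4 breaks, so one bond is made and one is lost. On the right, O9 is an ether oxygen between C8 and C2, and the negative charge sits on the bromide. The fluorine, the double bond and the ring system are drawn unchanged.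

The step is a substitution of halide by an aryloxide.

What does the saddle point look like? How long are the two reacting bonds there, and how much bonding does each one have? Take the breaking bond: the calculation yields C2-Br4 of length 1.98 Å at the start of the path and C2-Br4 measuring 2.42 Å at the transition state. The forming bond shows an O9-C2 distance of 2.12 Å in the transition state and O9-C2 measuring 1.44 Å at the end of the path.

How much bonding do those distances carry? Here, GFN2-xTB gave the Wiberg bond orders and the charges. The saddle point has O9-C2 with a bond order of 0.27 in the transition structure and C2-Br4 with a bond order of 0.51. The bond from the oxygen to its ring, drawn single on both sides, shows C8-O9 with a bond order of 1.36.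

Which partner hands over electrons? In the calculation, the substrate has given up charge at the transition state, and the allyl bromide has taken up charge at the transition state.

One question remains: how high is the climb to this structure? For the answer, energies are gas-phase free energy (298 K and 1 atm, low modes after Grimme), measured from the partners' complex, unless said otherwise. The neural network potential OrbMol v2 supplied both energies and geometries. For this step the calculation returns a barrier of 13.7 kcal/mol. One starting conformer lies behind the barrier. The potential stands in for ωB97M-V in def2-TZVPD.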